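A: The forecaster had only the drawn structures, the list of changing bonds, the level and the medium. No geometry and no energy was in view. The reactant is `C=[C:5](C[C:4](C)=[C:6](N)N)[OH:7]` and the product is `C=[C:5]1C[C:4]1(C)[C:6](N)(N)[OH:7]`.

B: Read the drawing for me.

A: C5 carries the hydroxyl oxygen O7 and an outside methylene group. A methylene bridge joins C5 to C4. C4 bears a methyl group and is doubly bonded to C6, which holds two amino groups. In the product C5-C4 is a new bond, so a three-membered ring closes. C5-O7 breaks, C6-O7 forms, and C6-C4 drops to a single bond.

B: How did the forecaster get from there to a barrier?

A: The forecaster reasoned that the amino lone pairs push density onto C4 and that C4 attacks C5. It reasoned that C6 then turns cationic and that the hydroxyl group swings across to it. The forecaster judged the breaking carbon-oxygen bond to be short and strong. It thought that the travelling oxygen would look like hydroxide with nothing around it to steady the charge. The amino groups were expected to steady the cationic carbon and to keep the barrier from an extreme value.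

B: And the position of the saddle point?

A: The forecaster argued that a small ring is created and that both conjugated units are given up. It expected a costly reaction and, from that, a late transition state. It pictured the oxygen as pulled away from C5 and largely arrived at C6, so the new bond to oxygen should be the shorter of the two.

B: Then the geometry. Where does the oxygen sit?

A: The reacting atoms form a ring of four atoms at the saddle point. For the old bond the optimised structure has a C5-O7 distance of 1.37 Å at the reactant end of the path and then a C5-O7 distance of 1.74 Å at the transition state. The forecast of 2.05 Å for C5-O7 is 0.31 Å longer than the calculated value.

B: What about the other side of the oxygen?

A: Toward the carbon with the amino groups, the calculation finds a C6-O7 distance of 2.23 Å. On that distance, the forecast of 1.95 Å for C6-O7 is 0.28 Å shorter than the calculated value.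

B: How does the carbon-carbon bond stand?

A: One convention to begin with: the bond orders are of Wiberg's kind, in the IAO basis and the charges are IAO charges, at B3LYP-D3(BJ)/def2-SVP. The ring bond shows a bond order of 0.85 for C5-C4 at the transition state, and C5-C4 has covered 87% of the way to its product bond order. For the oxygen, C5-O7 has covered 51% of the way to its product bond order, while C6-O7 has covered 18% of the way to its product bond order.

B: Which motion carries the system over the top?

A: The mode has a single imaginary frequency of 515i cm-1, and of the stretching of the three forming and breaking bonds in the imaginary mode, C5-O7 makes up 75%.

B: Averaged over the three bonds?

A: The three forming and breaking bonds have made 52% of their change in bond order on average at the transition state. As to where the saddle point lies, the blind forecast that the transition state would be late does not hold: this is a central transition state.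

B: Now the energies. Under which convention?

A: What follows is electronic energy at ωB97M-V/def2-TZVP on geometries from B3LYP-D3(BJ)/def2-SVP in the gas phase wherever nothing else is named, with each barrier counted from the minimum at the reactant end of the path. Between the two minima the computed path has a 16.9 kcal/mol reaction energy in electronic energy between the minima at the two ends of the path at ωB97M-V/def2-TZVP//B3LYP-D3(BJ)/def2-SVP in the gas phase.

B: How high is the climb?

A: The calculation gives a barrier of 73.8 kcal/mol in electronic energy above the minimum at the reactant end of the path at ωB97M-V/def2-TZVP//B3LYP-D3(BJ)/def2-SVP in the gas phase. The blind forecast of 58.0 kcal/mol for the barrier in electronic energy above the minimum at the reactant end of the path at ωB97M-V/def2-TZVP//B3LYP-D3(BJ)/def2-SVP in the gas phase lies 15.8 kcal/mol under the calculated value.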